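`COC/[CH:4]=[CH:3]/[CH:7]=[CH2:1].c1coc([CH:5]=[O:8])n1`

Six atoms make up the ring in which the bonds change: C1, C7, C3 and C4 of a diene, with C5 and O8 of an aldehyde. In the methoxymethyl member these atoms come from the diene `C=C/C=C/COC` and the aldehyde `O=Cc1ncco1`, and the reaction is drawn as `COC/[CH:4]=[CH:3]/[CH:7]=[CH2:1].c1coc([CH:5]=[O:8])n1>>COC[C@@H:4]1[CH:3]=[CH:7][CH2:1][C@@H:5](c2ncco2)[O:8]1`. C1-C5 forms, C4-O8 forms, and the six-membered ring closes. As drawn, C1-C7, C3-C4 and C5-O8 each drop to a single bond, and C7-C3 rises to a double bond. The five-membered ring on C5 stays as it is.

What has been changed? The 2-furyl member brings the same aldehyde to the diene `[CH2:1]=[CH:7]/[CH:3]=[CH:4]/c1ccco1`, and the group on C4 is the one difference. The change sits on an atom that gains a bond: C4 is one end of the new bond C4-O8. Methoxymethyl joins C4 through a saturated carbon, and 2-furyl joins it through a carbon of a five-membered ring.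

What does this exchange do to the barrier? Unless something else is named, barriers are counted from the separated molecules and given in electronic energy, in the gas phase, at ωB97M-V/def2-TZVP//B3LYP-D3(BJ)/def2-SVP. Across the pair, going from the 2-furyl member to the methoxymethyl member lowers the barrier in electronic energy above the separated molecules at ωB97M-V/def2-TZVP//B3LYP-D3(BJ)/def2-SVP in the gas phase by 1.3 kcal/mol, from 22.2 kcal/mol to 20.9 kcal/mol.

What happens at the bond that ends on the substituted atom? The bond orders are of Wiberg's kind, in the IAO basis, at B3LYP-D3(BJ)/def2-SVP. For C4-O8, the comparison is plain: the two members are about the same in the C4-O8 distance and the share of its change in bond order that C4-O8 has made, all at the transition state.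

What of the new bond at the other end of the diene? In the optimised structures, C1-C5 at the transition state of the methoxymethyl member, 2.14 Å, is longer than that bond at the transition state of the 2-furyl member, 2.03 Å. For the same bond, the share of its change in bond order that C1-C5 has made at the transition state of the 2-furyl member, 50%, is larger than that at the transition state of the methoxymethyl member, 42%.

How do the two new bonds stand against each other within the methoxymethyl member? The calculation finds that C1-C5 and C4-O8 are about equally far along at the transition state of the methoxymethyl member.

Where on the path do the saddle points stand? Here, the transition state is central in both members.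

Where does the step end, once the ring has closed? The reaction energy in electronic energy between the separate, relaxed molecules of the two sides at ωB97M-V/def2-TZVP//B3LYP-D3(BJ)/def2-SVP in the gas phase for the methoxymethyl member, -29.8 kcal/mol, is lower than that for the 2-furyl member, -24.8 kcal/mol.

How does the barrier go with the C1-C5 distance at the transition state?

In this pair the lower barrier in electronic energy above the separated molecules at ωB97M-V/def2-TZVP//B3LYP-D3(BJ)/def2-SVP in the gas phase goes with the longer C1-C5 distance at the transition state.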